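Student: If a paper quotes a barrier for this rearrangement, how does that number depend on the level named beside it?

Tutor: Let us start with the molecule, `CC(C)O[C@@H:1]([O:7][CH:4]=[CH2:5])[CH:9]=[CH2:6]`. C1 carries three groups: an isopropoxy group, the oxygen O7 and the vinyl group made of C9 and C6. O7 in turn bears a second vinyl group, C4 and C5. The two methylene ends, C5 and C6, are the termini of a chain of six atoms that runs through C4, O7, C1 and C9. In the product, `CC(C)O/[CH:1]=[CH:9]\[CH2:6][CH2:5][CH:4]=[O:7]`, the bond C5-C6 forms and the bond O7-C1 breaks. C4-O7 rises to a double bond, which gives the aldehyde, and C1-C9 rises to a double bond, which gives the enol ether that still carries the isopropoxy group. C5-C4 drops to a single bond, and C9-C6 drops to a single bond as well. At the saddle point the reacting atoms form a ring of six atoms, in a boat shape.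

The saddle point and the minima on both sides were optimised at B3LYP-D3(BJ)/def2-SVP; every other level is a single point on those structures. What does leaving this level do to the barrier? What does the dispersion term do? And how high is the barrier in each case?

A convention comes before any energy: energies are given in electronic energy at B3LYP-D3(BJ)/def2-SVP in the gas phase, unless something else is named, and a barrier is counted from the reactant at its lowest located minimum.

Take the shifts before the barriers themselves. For the level with the other small basis set, set against B3LYP-D3(BJ)/def2-SVP, B3LYP/6-31G(d)//B3LYP-D3(BJ)/def2-SVP raises the barrier, counted from the reactant at its lowest located minimum, by 1.2 kcal/mol, both in electronic energy in the gas phase (this shift includes the effect of dropping the dispersion correction). On the dispersion term, at B3LYP-D3(BJ)/def2-SVP, in electronic energy, the D3(BJ) dispersion term lowers the barrier, counted from the reactant at its lowest located minimum, by 1.7 kcal/mol. For the level with the triple-zeta basis set, set against B3LYP-D3(BJ)/def2-SVP, B3LYP-D3(BJ)/def2-TZVP//B3LYP-D3(BJ)/def2-SVP lowers the barrier, counted from the reactant at its lowest located minimum, by 1.9 kcal/mol, both in electronic energy in the gas phase.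

Now the barriers of this one saddle point, level by level: with the saddle point and the minima on both sides kept as optimised at B3LYP-D3(BJ)/def2-SVP, the barrier in electronic energy above the reactant at its lowest located minimum in the gas phase comes to 24.4 kcal/mol at B3LYP-D3(BJ)/def2-SVP, 25.6 kcal/mol at B3LYP/6-31G(d), 26.1 kcal/mol at B3LYP/def2-SVP and 22.5 kcal/mol at B3LYP-D3(BJ)/def2-TZVP.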